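`COC(=O)c1ccc([CH2:4][CH2:5][O:9][CH:8]=[O:1])cc1>>COC(=O)c1ccc([CH:4]=[CH2:5])cc1.[O:9]=[CH:8][OH:1]`

`CC(=O)N(C)[CH2:4][CH2:5][O:9][CH:8]=[O:1]>>CC(=O)N(C)[CH:4]=[CH2:5].[O:9]=[CH:8][OH:1]`

The two reactions drawn here belong to one class: read from left to right, each is an ester pyrolysis (syn elimination of an acid from a carboxylic or carbonic ester).

Same in the 4-(methoxycarbonyl)phenyl member and the acetyl(methyl)amino member: a formate ester on a two-carbon chain. C5 is the methylene carbon carrying the ester oxygen O9. O9 is bonded to the formyl carbon C8, and C8 carries the carbonyl oxygen O1. C4 is the neighbouring chain carbon, bonded to C5, and H4 is one of its hydrogens.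

Bond changes, for both: H4-O1 forms, H4-C4 breaks and C5-O9 breaks. C4-C5 rises to a double bond. O9-C8 gains double-bond character, and C8-O1 drops to a single bond. The two oxygens swap roles: O1 ends up as the hydroxyl oxygen, O9 as the carbonyl oxygen.

The one thing changed is the group on C4, and it sits directly on a reacting atom, the carbon that gives up H4. In the 4-(methoxycarbonyl)phenyl member that group is a benzene ring joined to C4 through a ring carbon, with a methyl ester on the ring carbon para to that link. In the acetyl(methyl)amino member it is an amide nitrogen joined to C4, and that nitrogen also carries a methyl group and an acetyl group.

Products: formic acid from both, made up of C8, O1, O9 and H4. The alkene keeps the group on C4: the 4-(methoxycarbonyl)phenyl member gives a styrene with the methyl ester para to the vinyl group, and the acetyl(methyl)amino member gives a vinyl amide.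

The two barriers have the same kind of zero: the reactant at its lowest located minimum; gaps of 1.0 kcal/mol or less are left uncalled; all barriers here are electronic energies from one level, B3LYP-D3(BJ)/def2-SVP; no structure is optimised anew in the solvent model: the geometries are the gas-phase ones.

In the gas phase the calculation gives 45.1 kcal/mol for the 4-(methoxycarbonyl)phenyl member and 53.0 kcal/mol for the acetyl(methyl)amino member: the 4-(methoxycarbonyl)phenyl member has the lower barrier, by 7.9 kcal/mol.

In a conductor-like polarizable continuum model of toluene the barrier is 45.1 kcal/mol for the 4-(methoxycarbonyl)phenyl member and 52.3 kcal/mol for the acetyl(methyl)amino member; the gap is 7.2 kcal/mol, and the lower barrier is the 4-(methoxycarbonyl)phenyl member's.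

From the gas phase to the conductor-like model of toluene the 4-(methoxycarbonyl)phenyl member's barrier moves by 0.0 kcal/mol and the acetyl(methyl)amino member's by -0.7 kcal/mol; the acetyl(methyl)amino member's barrier less the 4-(methoxycarbonyl)phenyl member's makes a gap of +7.9 kcal/mol before the change and of +7.2 kcal/mol after, a move of 0.7 kcal/mol.

For the 195 pairs counted in this class, which 216 reactions make up, the same change of medium moves a barrier by 0.4 kcal/mol in the median and a pair's gap by 0.4 kcal/mol, sizes without sign; eight of ten gaps move by 0.8 kcal/mol or less; where the gap is called in the gas phase, in 136 pairs, the order holds in the conductor-like model of toluene in 130, turns in none and is too close to call in 6; this pair is one of those counted.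

With a further pair of the class in view, the gap in the gas phase stands for the gap in the conductor-like model of toluene, give or take 0.8 kcal/mol in eight cases of ten; a barrier by itself moves by 0.4 kcal/mol in the median, no further than a gap (0.4 kcal/mol); none of these numbers says how accurate the continuum model is.

This pair's own move of the gap, 0.7 kcal/mol, lies within the 0.8 kcal/mol that covers eight cases of ten; and the order stands: the lower barrier is the 4-(methoxycarbonyl)phenyl member's in the gas phase and in the conductor-like model of toluene.

How often such an estimate holds was counted on some computed cases of the class; for further cases it may hold less often.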